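In the drawing of `C=[C:2]=[C:6](C)/[N:1]=[CH:5]\C>>C=[C:2]1[C:6](C)=[N:1][CH:5]1C`, C6 carries a methyl group, C5 carries a methyl group and one hydrogen, and C2 stands between C6 and a terminal methylene group. A class here gathers steps in which the same bonds change; in this step a carbon-carbon bond forms, a carbon-nitrogen single bond becomes a double bond, a carbon-carbon double bond becomes a single bond and a carbon-nitrogen double bond becomes a single bond; its fellow members are steps that start from one molecule, from a public data set, recomputed here. Of a structure only the changing bonds, and which of them have an atom in common, decide on membership; 10 non-hydrogen atoms is the largest member's size. The reactant `C=[C:2]=[C:6](C)/[N:1]=[CH:5]\C` is an open-chain molecule in which C2 is the middle carbon of an allene unit, doubly bonded to the methylene carbon and to C6. A single bond joins C6 to N1, and N1 and C5 share the double bond of an imine. Along the chain, C2 and C5 stand three bonds apart, through C6 and N1. In the step, C5-C2 forms, C6-C2 drops to a single bond, C6-N1 rises to a double bond and C5-N1 drops to a single bond. At the saddle point the reacting atoms form a ring of four atoms. The product `C=[C:2]1[C:6](C)=[N:1][CH:5]1C` contains a new four-membered ring with one nitrogen atom. In this ring, C5 is a saturated carbon bearing a methyl group and one hydrogen, C2 bears an exocyclic methylene group, and C6 is an imine carbon bearing a methyl group. Barriers from the minimum at the reactant end of the path, in electronic energy, in the gas phase, on geometries optimised at B3LYP-D3(BJ)/def2-SVP. Between B3LYP-D3(BJ)/def2-SVP and ωB97M-V/def2-TZVP this step's barrier moves by +0.5 kcal/mol: from 35.0 kcal/mol to 35.5 kcal/mol. Eight of ten of the 289 steps of its class computed alike show a move between -3.4 kcal/mol and +0.7 kcal/mol, with a median of -0.8 kcal/mol: this step lies inside that span. A median move of -0.8 kcal/mol is less than the scatter around it: the allowance counts for more than the median; for a next step of this class computed alike, add the class's median to its barrier at B3LYP-D3(BJ)/def2-SVP and allow 2.6 kcal/mol either way for the barrier at ωB97M-V/def2-TZVP: eight of ten or more of the counted steps lay inside. Left as it stands, this step's 35.0 kcal/mol at B3LYP-D3(BJ)/def2-SVP lies 0.5 kcal/mol from its barrier at ωB97M-V/def2-TZVP; the class's median added gives a sum of 34.2 kcal/mol, 1.3 kcal/mol away: within the allowance; here the barrier at B3LYP-D3(BJ)/def2-SVP taken as it is lies nearer than the sum. This step is one of the 289 steps counted.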